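`O[O:9][C:2](=[O:5])[C:7](O)=[CH2:6]`

Two bonds carry this one. C6-O9 forms. C2-O9 breaks. I start there and work outward.

The reactant is `O[O:9][C:2](=[O:5])[C:7](O)=[CH2:6]`. O9 is the inner oxygen of the hydroperoxy group, and it is bonded to the carbonyl carbon C2. C2 bears O5 through a double bond and is joined to C7. C7 holds a hydroxyl group and a double bond to the methylene carbon C6. The chain I care about runs O9, C2, C7, C6.

The product is `O[O:9][CH2:6][C:7](O)=[C:2]=[O:5]`. Now O9 is bonded to C6, and the hydroperoxy group has gone with it as a whole. The oxygen-oxygen bond is drawn the same on both sides. I leave it alone.

What goes along with the shift? C7-C6 drops to a single bond. C2-C7 rises to a double bond. C2 ends up with two double bonds, one to C7 and one to O5. That is a ketene end. O5 is drawn double to C2 on both sides, and I give it no further word.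

The ring at the transition state has four atoms: O9, C2, C7, C6. O5 hangs outside it.

My questions. Where does O9 stand relative to C6 near the start of the stretch? Where on the path does the transition state lie? How do the two changing bonds to O9 look just past the top? How high is the top?

I need conventions. On energies, unless something else is named, an energy here is an electronic energy at B3LYP-D3(BJ)/def2-SVP in the gas phase, and a barrier is counted from the minimum at the reactant end of the path. On bonding, bond orders are Wiberg bond orders in the IAO basis.

I begin at the reactant end and look at O9 and its two carbon partners. The calculation finds that at 1% of the stretch of the path in which the bonds change the electronic energy at B3LYP-D3(BJ)/def2-SVP in the gas phase is 4.4 kcal/mol above the minimum at the reactant end of the path, with C6-O9 at 2.86 Å (bond order 0.01), C2-O9 at 1.39 Å (0.94).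

Next I want the place of the saddle point. Computed, the transition state comes at 72% of the stretch of the path in which the bonds change. By another yardstick, judged by how far the bond changes have come, the transition state is central.

What is the form of the path as a whole? In the calculation, the path runs in two stages through a single transition state, with no minimum between them.

Now the two bonds to O9, each taken by itself. For the bond that forms, C6-O9 is half changed at 72% of the stretch of the path in which the bonds change. For the bond that breaks, C2-O9 is half changed at 69% of that stretch.

I move on past the top and look at O9 again, between C2 and C6. There, at 75% of the stretch of the path in which the bonds change the electronic energy at B3LYP-D3(BJ)/def2-SVP in the gas phase is 70.1 kcal/mol above the minimum at the reactant end of the path, with C6-O9 at 1.84 Å (bond order 0.60), C2-O9 at 1.84 Å (0.40).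

Last question: the height. The path's own top gives a barrier in electronic energy above the minimum at the reactant end of the path at B3LYP-D3(BJ)/def2-SVP in the gas phase that comes to 71.5 kcal/mol. Single points on the same geometries give a barrier in electronic energy above the minimum at the reactant end of the path at ωB97M-V/def2-TZVP//B3LYP-D3(BJ)/def2-SVP in the gas phase that comes to 73.1 kcal/mol.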